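I start with what is drawn. Here is the acetyl case: `CC(=O)[CH:3]=[N+:2]=[N-:1].C[C:5]#[C:8]C1CCCC1>>CC(=O)[C@H:3]1[N:2]=[N:1][C:5](C)=[C:8]1C1CCCC1`. The diazo partner offers a chain of three atoms, C3, N2 and N1. The alkyne carries a methyl group on C5 and a cyclopentyl group on C8. Two bonds form, C3-C8 and N1-C5, and they close a ring of five atoms. C3-N2 drops to a single bond. The triple bond C8-C5 drops to a double bond.

Now the other case: `[CH2:3]=[N+:2]=[N-:1].C[C:5]#[C:8]C1CCCC1>>C[C:5]1=[C:8](C2CCCC2)[CH2:3][N:2]=[N:1]1`. The alkyne is the same. One group differs. C3 bears an acetyl group and a hydrogen in one member, and two hydrogens in the other. The change sits directly on an atom that gains a new bond.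

What would one expect from this? The forecaster reasoned that the acetyl group would pull density out of C3. The forecaster argued that this would lower the filled orbital of the diazo partner and weaken its interaction with the alkyne. Conjugation into the carbonyl would also be partly given up at the transition state. The acetyl group should also stand close to the cyclopentyl ring on C8. The alkyne would offer nothing to make up for this. The forecaster concluded that the hydrogen member would have the lower barrier, and it guessed a size for the gap.

Unless something else is named, an energy here is an electronic energy at ωB97M-V/def2-TZVP on geometries from B3LYP-D3(BJ)/def2-SVP in the gas phase and a barrier is counted from the complex of the two partners. On the order of the two barriers, the blind forecast that the hydrogen member would have the lower barrier holds: the barrier in electronic energy above the complex of the two partners at ωB97M-V/def2-TZVP//B3LYP-D3(BJ)/def2-SVP in the gas phase for the hydrogen member, 23.1 kcal/mol, is lower than that for the acetyl member, 25.4 kcal/mol. In the calculation, the barrier in electronic energy above the complex of the two partners at ωB97M-V/def2-TZVP//B3LYP-D3(BJ)/def2-SVP in the gas phase of the acetyl member lies 2.3 kcal/mol above that of the hydrogen member. The blind forecast of 4.0 kcal/mol for the gap by which the hydrogen member would lie below the other, both barriers taken in electronic energy above the complex of the two partners at ωB97M-V/def2-TZVP//B3LYP-D3(BJ)/def2-SVP in the gas phase, came out 1.7 kcal/mol too large, which counts as a hit.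

What do the two transition states look like? The charges are IAO charges and the bond orders are of Wiberg's kind, in the IAO basis, at B3LYP-D3(BJ)/def2-SVP. The transition state is early in both members. I begin at C3, the atom that carries the change. The charge on C3 at the transition state of the acetyl member, -0.17 e, is more positive than that at the transition state of the hydrogen member, -0.29 e. I go along the chain to its other end. The charge on N1 at the transition state of the hydrogen member, -0.11 e, is more negative than that at the transition state of the acetyl member, -0.08 e.

I turn to the alkyne carbons C8 and C5 and to the forming bonds C3-C8 and N1-C5. The two members are about the same in the mean share of their change in bond order that the two forming bonds have made, the charge on C8 and the charge on C5, all at the transition state.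

How evenly do the bonds change? The synchronicity at the transition state of the hydrogen member, 0.85, is smaller than that at the transition state of the acetyl member, 0.97.

Where does the step end? The products are `CC(=O)[C@H]1N=NC(C)=C1C1CCCC1` and `CC1=C(C2CCCC2)CN=N1`. The reaction energy in electronic energy between the minima at the two ends of the path at ωB97M-V/def2-TZVP//B3LYP-D3(BJ)/def2-SVP in the gas phase for the hydrogen member, -51.5 kcal/mol, is lower than that for the acetyl member, -42.3 kcal/mol.

One more look at the barriers, now with the functional behind the geometries. Here I see a barrier for the hydrogen member of 20.9 kcal/mol in electronic energy above the complex of the two partners at B3LYP-D3(BJ)/def2-SVP in the gas phase, beside a barrier for the acetyl member of 23.0 kcal/mol in electronic energy above the complex of the two partners at B3LYP-D3(BJ)/def2-SVP in the gas phase.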